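A: `FC(F)(S(=O)(N[C@@H:1]([CH:6]1[CH2:7][CH2:8][N:4]([CH2:5][CH2:3]1)[S:2](c1cc2c(n1S(=O)(=O)c1c(cccc1)F)cccc2)(=O)=O)C)=O)F` Walk it from the fluorine end.

B: A fluorobenzene ring carries a sulfonyl group, and that group sits on the nitrogen of an indole. The indole carbon beside that nitrogen bears S2, another sulfonyl, and S2 sits on N4 of a saturated ring. Across that ring from N4, C6 carries C1, which holds a methyl group and a trifluoromethanesulfonyl amide.

A: The moving part is then the ring itself, C3-C5-N4-C8-C7-C6. What does it do?

B: The step is a piperidine ring leaving its chair.

A: What supplies the energies?

B: Both geometries and energies are those of OrbMol v2, which is a neural network potential.

A: Which chair does the path leave?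

B: The chair is the one in which S2 on N4 is axial and C1 on C6 is equatorial. The path starts from this chair, which need not be the lower one.

A: The forecaster worked from the drawing and the motion alone.

B: The forecaster began with the sulfonyl group on N4, which pulled the nitrogen lone pair toward sulfur and flattened N4 considerably, leaving it part of the way toward the boat-like form, with softer torsions about C5-N4 and C8-N4 than in cyclohexane, and placing the barrier a little below that of an all-carbon ring. The start was judged to help as well: S2 sat over the ring and met the axial hydrogens on C3 and C7, and the indole with its own aryl sulfonyl added to the crowding, making this a mildly strained chair. Leaving the chair let S2 swing to a more bisecting position, and that relief was taken to lower both the barrier and the end energy relative to the start. C1 on C6 was seen to stay pseudo-equatorial, costing little beyond some eclipsing at C6 around the transition state. No intramolecular hydrogen bond seemed to change along the path, since the amide hydrogen lay far from the oxygens on S2, though some contact in a boat remained possible. The forecaster therefore committed to a barrier somewhat under that of the carbocyclic ring and a boat-like form above the start.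

A: What did the calculation find?

B: Values are gas-phase electronic energy, measured from the starting minimum. The path climbs to a saddle point 5.9 kcal/mol above the start. A single starting conformer underlies the barrier. For the barrier the guess was 8.5 kcal/mol, 2.6 kcal/mol too high.

A: Where does the path end?

B: From the chair the ring moves to a boat-like form. The step ends 2.8 kcal/mol above its start. The ring then needs 3.1 kcal/mol for the reverse step. The forecast of 4.0 kcal/mol for the end minus the start came out 1.2 kcal/mol too high.

A: How does the ring look along the way?

B: At the saddle point the sum of the three bond angles at N4 comes to 348°; it is about 340° in the chair and about 350° in the boat-like form. At the transition state the total pucker of the ring comes to 0.56 Å; it is 0.51 Å in the chair and 0.71 Å in the boat-like form.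

A: What stands behind the energies?

B: The potential imitates ωB97M-V/def2-TZVPD.

A: What remains open?

B: Other ways out of this chair, and the other chair, were not computed.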